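The case is drawn as `Fc1ccc([C@@H:1]2[CH2:5][CH:3]=[N:9]2)cc1>>Fc1ccc(/[CH:1]=[N:9]/[CH:3]=[CH2:5])cc1`. Read from left to right, the drawn reactant holds a four-membered ring with one carbon-nitrogen double bond. The fluorophenyl group, its fluorine para to the four-membered ring, sits on C1. That carbon also carries one hydrogen and is bonded to N9 and C5. C5 is a methylene group, and its other neighbour, C3, carries one hydrogen and the double bond to N9. As drawn, from left to right, this step is a four-electron ring opening of a 1-azetine. As drawn, C1-C5 breaks, C5-C3 rises to a double bond, N9-C1 rises to a double bond and C3-N9 drops to a single bond.

How high should the barrier be? The forecaster reasoned that the aryl group on C1 would stabilise the transition state. It argued that developing p character at C1 would spread into the aryl ring. The forecaster thought that nitrogen would weaken the ring and polarise the breaking bond. Both effects were expected to bring the barrier below that of the all-carbon parent. For the overall energy, the forecaster reasoned that opening the small ring would release energy. It expected a carbon-carbon sigma bond to be traded for a carbon-carbon pi bond. The forecaster concluded that the conjugated product would gain extra delocalisation, and that the step should be more exothermic than the hydrocarbon analogue.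

In what follows, energies are given in electronic energy at ωB97M-V/def2-TZVP//B3LYP-D3(BJ)/def2-SVP in the gas phase, unless something else is named, and a barrier is counted from the reactant at its lowest located minimum. For this step the calculation finds a barrier of 29.4 kcal/mol in electronic energy above the reactant at its lowest located minimum at ωB97M-V/def2-TZVP//B3LYP-D3(BJ)/def2-SVP in the gas phase. The blind forecast of 27.0 kcal/mol for the barrier in electronic energy above the reactant at its lowest located minimum at ωB97M-V/def2-TZVP//B3LYP-D3(BJ)/def2-SVP in the gas phase came out 2.4 kcal/mol too low.

A step of one molecule offers a second possible starting point, the minimum that the path itself reaches at its reactant end. Here the climb from that point is a barrier of 29.4 kcal/mol in electronic energy above the minimum at the reactant end of the path at ωB97M-V/def2-TZVP//B3LYP-D3(BJ)/def2-SVP in the gas phase.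

The same geometries can also be taken through other levels of theory. The barrier in electronic energy above the reactant at its lowest located minimum in the gas phase, always with the saddle point and the minima on both sides as optimised at B3LYP-D3(BJ)/def2-SVP, comes to 25.5 kcal/mol at B3LYP-D3(BJ)/def2-SVP, 28.9 kcal/mol at M06-2X/6-311+G(d,p), 30.3 kcal/mol at ωB97X-D/6-311+G(d,p), 31.4 kcal/mol at ωB97X-D/def2-SVP and 29.4 kcal/mol at ωB97M-V/def2-TZVP. Each of the following shifts starts from the level of the geometries. First, in electronic energy in the gas phase, the change from B3LYP-D3(BJ)/def2-SVP to M06-2X/6-311+G(d,p)//B3LYP-D3(BJ)/def2-SVP raises the barrier, counted from the reactant at its lowest located minimum, by 3.4 kcal/mol. Second, in electronic energy in the gas phase, the change from B3LYP-D3(BJ)/def2-SVP to ωB97X-D/6-311+G(d,p)//B3LYP-D3(BJ)/def2-SVP raises the barrier, counted from the reactant at its lowest located minimum, by 4.7 kcal/mol. Third, in electronic energy in the gas phase, the change from B3LYP-D3(BJ)/def2-SVP to ωB97X-D/def2-SVP//B3LYP-D3(BJ)/def2-SVP raises the barrier, counted from the reactant at its lowest located minimum, by 5.8 kcal/mol.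

The path ends at `[CH2:5]=[CH:3]/[N:9]=[CH:1]/c1ccc(F)cc1`, where the aryl group stays on C1 and C5 is a terminal methylene group. The calculation closes the step with a reaction energy in electronic energy between the minima at the two ends of the path at ωB97M-V/def2-TZVP//B3LYP-D3(BJ)/def2-SVP in the gas phase that comes to -8.1 kcal/mol. The second figure for the overall change is a reaction energy in electronic energy between the separate, relaxed molecules of the two sides at ωB97M-V/def2-TZVP//B3LYP-D3(BJ)/def2-SVP in the gas phase that comes to -9.6 kcal/mol. The blind forecast of -17.0 kcal/mol for the reaction energy in electronic energy between the separate, relaxed molecules of the two sides at ωB97M-V/def2-TZVP//B3LYP-D3(BJ)/def2-SVP in the gas phase came out 7.4 kcal/mol too low.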